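Which bonds have to be made and broken in `CC(C)(C)[C:2](=[CH2:6])[CH-:5][N+:3]#[C:8]C>>CC(C)(C)[C:2]1=[CH:5][N:3]=[C:8](C)[CH2:6]1`?

The step drawn here, read from left to right, is a 1,5-electrocyclisation of a C-vinyl nitrile ylide.

The reactant is an open molecule whose backbone runs through C6, C2, C5, N3 and C8, and it carries two formal charges: a negative one on C5 and a positive one on N3. C6 is a methylene end with two hydrogens, joined by a double bond to C2. C2 carries a tert-butyl group and is bonded to C5, which bears one hydrogen. C5 is bonded to N3, and N3 is joined by a triple bond to C8, which carries a methyl group. The product is a neutral five-membered ring made up of those same five backbone atoms. One bond is new on the product side: C8-C6, which joins the methyl-bearing carbon to the methylene end. No bond is drawn as breaking. C2-C6 drops to a single bond, and C5-C2 rises to a double bond. C8-N3, triple in the reactant, is drawn as a double bond in the product. Both formal charges are gone from the drawing, and C6 is the one ring carbon without a double bond.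

By reaction energy is meant the difference between the reactant and the product, each at its lowest located minimum; the comparison is of electronic energies in the gas phase; one set of geometries, optimised at B3LYP-D3(BJ)/def2-SVP, serves both levels. This step's reaction energy reads -48.6 kcal/mol at M06-2X/def2-TZVP and -52.4 kcal/mol at ωB97M-V/def2-TZVP; the shift is -3.8 kcal/mol. Among the 99 steps counted for this class, the same change of level shifts the reaction energy by -3.9 kcal/mol in the median, by -4.2 kcal/mol to -3.2 kcal/mol in eight of ten; this step, one of those counted, lies inside that span. Given a further step of the class, the class's rule gives that step's reaction energy at ωB97M-V/def2-TZVP as the one at M06-2X/def2-TZVP less 3.9 kcal/mol, allowing 0.7 kcal/mol (how far that span reaches from its median); the margin tells how well the one level can stand in for the other in this class, not how accurate either is. This step by the rule: -48.6 kcal/mol less 3.9 kcal/mol comes to -52.5 kcal/mol; at ωB97M-V/def2-TZVP the calculation gives -52.4 kcal/mol, 0.1 kcal/mol away, inside the margin.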